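`C/C(C1CCC1)=[C:6]1/[CH2:8][C:5](=O)[O:4]1`

A methyl group and a cyclobutyl group share one alkene carbon, and a double bond ties that carbon to C6 of the ring on the left of `C/C(C1CCC1)=[C:6]1/[CH2:8][C:5](=O)[O:4]1>>CC(C1CCC1)=[C:6]=[O:4].O=[C:5]=[CH2:8]`. The step drawn here, read from left to right, is a [2+2] cycloreversion of a 4-alkylidene beta-lactone to two ketenes. The reactant is a lactone built on a four-membered ring. Going round that ring, C6 is joined to C8, C8 to C5, C5 to O4, and O4 back to C6. C8 is a plain methylene group with two hydrogens and no other substituent. C5 is the carbonyl carbon, and its unlabelled oxygen stays on it throughout. O4 is the ring oxygen: on one side it is the single-bonded oxygen of the ester group at C5, and on the other side it sits on the alkene carbon C6. The cyclobutyl ring takes no part, and none of its bonds changes. Two bonds of the lactone ring break, C8-C6 and C5-O4, and these two share no atom. The other two ring bonds stay, and each of them gains: C8-C5 rises to a double bond, and O4-C6 rises to a double bond. No pair of atoms gains a bond that it lacked in the reactant. Two ketenes come apart: `CC(=[C:6]=[O:4])C1CCC1`, where C6 bears O4 as a double-bonded oxygen next to the carbon with the methyl and cyclobutyl groups, and `[CH2:8]=[C:5]=O`, where C8 is a methylene end double-bonded to the carbonyl carbon C5. The geometries come from B3LYP-D3(BJ)/def2-SVP; the barriers, electronic energies in the gas phase, count from the reactant at its lowest located minimum. Between B3LYP-D3(BJ)/def2-SVP and ωB97M-V/def2-TZVP this step's barrier moves by +2.6 kcal/mol: from 51.5 kcal/mol to 54.1 kcal/mol. Of its class 55 steps are computed alike: for them that move has a median of +2.0 kcal/mol, and eight of ten lie between +0.8 kcal/mol and +3.6 kcal/mol: this step lies inside that span. A next step of this class computed alike: its barrier at B3LYP-D3(BJ)/def2-SVP plus the class's median, give or take 1.6 kcal/mol, is what to expect at ωB97M-V/def2-TZVP: it held in eight of ten or more of these steps. For this step the sum is 53.5 kcal/mol and the barrier at ωB97M-V/def2-TZVP 54.1 kcal/mol: 0.6 kcal/mol apart, within the allowance; taken as it is, the barrier at B3LYP-D3(BJ)/def2-SVP misses that at ωB97M-V/def2-TZVP by 2.6 kcal/mol; this step is one of the 55 steps counted.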